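Student: What has to be made and broken when this ketene closes to a ring, and what does the calculation say of its barrier?

Tutor: In `O=[C:6]=[CH:9]/[CH:4]=[C:2](/c1ccncc1)[CH:1]=[CH2:3]>>O=[C:6]1[CH2:3][CH:1]=[C:2](c2ccncc2)[CH:4]=[CH:9]1` the one bond to be made is C6-C3, and none is broken. As drawn, from left to right, this step is a six-electron ring closure of a dienylketene to a cyclohexa-2,4-dienone. The reactant `[CH2:3]=[CH:1]/[C:2](=[CH:4]\[CH:9]=[C:6]=O)c1ccncc1` is an open chain of six carbon atoms. At one end stands the ketene carbon C6, doubly bonded to oxygen and to C9. At the other end stands C3, a methylene end doubly bonded to C1. C9, C4 and C1 each bear one hydrogen, and C2 carries a pyridine ring, joined through the ring carbon opposite its nitrogen. In the same step C6-C9 drops to a single bond, C9-C4 rises to a double bond, C4-C2 drops to a single bond, C2-C1 rises to a double bond, and C1-C3 drops to a single bond. The product `O=[C:6]1[CH:9]=[CH:4][C:2](c2ccncc2)=[CH:1][CH2:3]1` holds a new six-membered carbon ring. In it C6 is a ketone carbon bonded to both C3 and C9, and C3 is a methylene group.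

Gas phase, electronic energies, barriers from the minimum at the reactant end of the path; the geometries come from B3LYP-D3(BJ)/def2-SVP. From B3LYP-D3(BJ)/def2-SVP to B3LYP-D3(BJ)/def2-TZVP this step's barrier goes from 6.8 kcal/mol to 7.7 kcal/mol: by +0.9 kcal/mol. The 62 steps of its class computed alike show +1.0 kcal/mol in the median for that change, eight of ten between +0.8 kcal/mol and +1.2 kcal/mol: this step lies inside that span. In eight of ten or more of these steps the class's median, added to the barrier at B3LYP-D3(BJ)/def2-SVP, gave the barrier at B3LYP-D3(BJ)/def2-TZVP to within 0.2 kcal/mol: on a next step of the class computed alike allow for that much. This step's own barriers, 6.8 kcal/mol at B3LYP-D3(BJ)/def2-SVP and 7.7 kcal/mol at B3LYP-D3(BJ)/def2-TZVP, differ by 0.9 kcal/mol; with the median added the sum reads 7.8 kcal/mol and misses by 0.1 kcal/mol: within the allowance. This step is itself among the 62 steps counted.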